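How high is the barrier for this molecule to shed its acetate group as acetic acid?

The step as drawn is `N1=C(S[C@@](C)([C:8]([O:2][C:6](=[O:5])C)(C)[CH3:1])C1=O)N[C@@H]1[C@H]2[C@H](O)C[C@H](C2)C1>>[C:6](=[O:2])([OH:5])C.O[C@H]1[C@H]2C[C@H](C[C@@H]2NC2=NC([C@@](S2)([C:8](C)=[CH2:1])C)=O)C1`.

Read left to right, the step is a loss of acetic acid from an acetate.

Which bonds have to change? C8 bears O2 of the acetate group, two methyl groups, one of them built on C1, and a ring carbon. That ring carbon also bears a third methyl group, the ring sulfur and the ring carbonyl carbon. H1 is bonded to C1, and O5 is the carbonyl oxygen of the acetate group on C8. One bond forms and two break: O5-H1 forms, while O2-C8 and C1-H1 break. C6-O5 turns into a single bond, C6-O2 becomes a double bond, and C8-C1 becomes double. On the right stand two molecules: acetic acid, and the ring compound with its new double bond. The ring and its amino substituent are drawn alike on both sides.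

Where does H1 stand at the transition state, and how far apart are O2 and C8 there? The optimised reactant has O2-C8 of length 1.46 Å at the start of the path, and beside it a C1-H1 distance of 1.09 Å at the start of the path. The saddle point shows 1.40 Å for O5-H1 and 2.18 Å for O2-C8 and 1.26 Å for C1-H1. On the product side, acetic acid has O5-H1 at 0.98 Å at the product end.

How far has each bond changed at the transition state? In what comes next, bond orders are of Wiberg's kind, from GFN2-xTB. For the bonds that form and break, the computation finds C1-H1 with a bond order of 0.54 in the transition structure, O5-H1 with a bond order of 0.28 and O2-C8 with a bond order of 0.21. Around C6 and C8, the same structure has C6-O5 with a bond order of 1.43, C6-O2 with a bond order of 1.49 and C8-C1 with a bond order of 1.34.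

Now the opening question. For the energies, counting starts at the reactant-side minimum, with gas-phase electronic energy. OrbMol v2 (a neural network potential) yielded the energies and coordinates. The potential was fitted to ωB97M-V/def2-TZVPD. Each electronic energy carries a correction from a small network trained on similar steps at the potential's target DFT level. The calculation finds a barrier that comes to 39.4 kcal/mol. One starting conformer stands behind the barrier.

Where does the step end? The computed step comes out with an energy change of 8.4 kcal/mol, from one end of the path to the other, where the products lie together as one complex. The electronic energies include no zero-point energy, and a hydrogen moves in this step.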